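`[Rh+2:5]<-1<-2<-3<-4(<-[n:2]5c(c(c([nH]c5SCOCc5ccccc5)=O)C#N)-c5cccc[cH:1]5)([O:4]C(C(C)(C)C)=[O:3])<-[cH]5[cH]4[cH]3[cH]2[cH-]51>>[Rh+2:5]<-1<-2<-3<-4<-5(<-[cH]6[cH]4[cH-]3[cH]1[cH]62)(<-[O:4]=C([OH:3])C(C)(C)C)[c:1]1c(-c2[n:2]5c([nH]c(=O)c2C#N)SCOCc2ccccc2)cccc1`
I start at the far end of the drawing, at the benzyl ring. From there I walk through a methylene, an oxygen, a second methylene and a sulfur to the pyrimidinone ring. That ring carries a nitrile. Its ring nitrogen N2 sits on Rh5. The carbon beside N2 carries an aryl ring, and that ring holds C1 with its H1. An arrow shows a ligand atom that lends electrons to the metal, and neighbouring carbons with arrows are held side-on as one unit. At the start Rh5 carries cyclopentadienyl and pivalate. At the start C1 is within reach of Rh5, a contact that is not drawn. In the drawing Rh5-C1 and H1-O3 form while C1-H1 breaks. The step is a carbon-hydrogen cleavage at rhodium in which a bound carboxylate takes the hydrogen. The whole carries a single positive charge in all, with no counterion. The energies and geometries rest on a neural network potential, OrbMol v2. The start is the form with one carboxylate arm free, and the cost of reaching it from the chelate is left out.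

The forecaster had the drawing, the type of step and a note on the start, and no number. It judged that much of the cost of bringing the arene to the metal had been paid, and it took the step as a concerted proton transfer to O3 and not an oxidative addition. It reasoned that a bare ring donates less than a permethylated one, leaving rhodium more electrophilic, and that pivalate is a fairly strong base. It thought the chelate through N2 and C1 only mildly strained, although turning the aryl ring toward the crowded pyrimidinone cost something. It treated the nitrile and the sulfur chain as remote electron-withdrawing groups, and it settled on a modest barrier. In the final complex it pictured a strong rhodium-aryl bond and neutral pivalic acid held through O4, a weaker ligand but well stabilised by the cation in the gas phase, and it called the step slightly downhill. At the saddle point it pictured the new bond from Rh5 to C1 almost formed and the bond from C1 to H1 clearly stretched, with the proton about midway but still nearer carbon.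

Now I turn to the calculation. OrbMol v2 aims to copy ωB97M-V/def2-TZVPD; a small network taught at that level on like steps corrected its electronic energies. I take the energies first. The measure is gas-phase electronic energy, from the starting minimum. The step costs a 5.8 kcal/mol barrier. The barrier is that of a single initial conformer. The guess for the barrier, 11.0 kcal/mol, was 5.2 kcal/mol too high. The end lies 14.2 kcal/mol below the start. I also read off 20.0 kcal/mol for the reverse step. For the end minus the start the forecast stood at -3.0 kcal/mol, 11.2 kcal/mol too high. Zero-point energy is missing from the electronic energies, and a hydrogen moves in this step.

Now I follow the bonds. Rh5-C1 is 2.50 Å in the starting form, 2.20 Å at the top of the barrier and 2.01 Å in the final form. For Rh5-C1 in the transition state the guess came to 2.16 Å, 0.04 Å too short. C1-H1 passes from 1.09 Å in the starting form to 1.29 Å at the top of the barrier. For C1-H1 at the transition state the forecast was 1.35 Å, 0.06 Å too long. H1-O3 runs from 1.37 Å at the top of the barrier to 0.98 Å in the final form. The angle C1-H1-O3 is 166° at the top of the barrier. I check the metal's other contacts last. Rh5-O4 passes from 2.02 Å in the starting form to 2.06 Å at the top of the barrier and to 2.14 Å in the final form. Rh5-N2 goes from 2.11 Å in the starting form to 2.11 Å at the top of the barrier and to 2.09 Å in the final form. At the top of the barrier the angle N2-Rh5-C1 is 77°, in the final form 78°. The angle O4-Rh5-C1 is 100° at the top of the barrier. The other steps of the cycle were left out.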